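`CCC(=O)C1CC[C:6](=[O+:4][O-:5])CC1`

C6-O5 is the bond that has to be made in `CCC(=O)C1CC[C:6](=[O+:4][O-:5])CC1>>CCC(=O)C1CC[C:6]2(CC1)[O:4][O:5]2`. C6-O4, drawn double on the left, drops to a single bond on the right. Does any bond have to break as drawn? None does: the oxygen-oxygen bond stands on both sides. As drawn, from left to right, this step is a closure of a carbonyl oxide to a dioxirane.

What else can the drawing settle? The left side carries a formal positive charge on O4 and a formal negative charge on O5, and the right side carries no formal charge. The product holds a three-membered ring of one carbon and two oxygens. The six-membered carbon ring and the side chain with its ketone are drawn alike on both sides.

The drawing gives no energy, so a calculation has to supply it. The minima and the saddle point between them were optimised at B3LYP-D3(BJ)/def2-SVP, and every other level here is a single point on those geometries. Two questions stay open. How high is the barrier at each level? And how large is the difference between levels for this one saddle point?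

The level is B3LYP-D3(BJ)/def2-SVP in the gas phase, the energies are given in electronic energy and a barrier is counted from the reactant at its lowest located minimum, unless something else is named. The calculation gives this step a 25.2 kcal/mol barrier in electronic energy above the reactant at its lowest located minimum at B3LYP-D3(BJ)/def2-SVP in the gas phase. What does a single point give on those geometries? The first one yields a 23.6 kcal/mol barrier in electronic energy above the reactant at its lowest located minimum at M06-2X/def2-TZVP//B3LYP-D3(BJ)/def2-SVP in the gas phase. The second one comes to a 25.9 kcal/mol barrier in electronic energy above the reactant at its lowest located minimum at ωB97X-D/def2-SVP//B3LYP-D3(BJ)/def2-SVP in the gas phase.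

What separates the two ends of the step? The level of the optimisation returns a reaction energy that comes to -20.1 kcal/mol in electronic energy between the reactant and the product, each at its lowest located minimum at B3LYP-D3(BJ)/def2-SVP in the gas phase. The first single point returns a reaction energy that comes to -27.1 kcal/mol in electronic energy between the reactant and the product, each at its lowest located minimum at M06-2X/def2-TZVP//B3LYP-D3(BJ)/def2-SVP in the gas phase. The second one returns a reaction energy that comes to -24.5 kcal/mol in electronic energy between the reactant and the product, each at its lowest located minimum at ωB97X-D/def2-SVP//B3LYP-D3(BJ)/def2-SVP in the gas phase.

What remains is to hold each barrier against the one from the level of the geometries. From B3LYP-D3(BJ)/def2-SVP to M06-2X/def2-TZVP//B3LYP-D3(BJ)/def2-SVP the barrier, counted from the reactant at its lowest located minimum, falls by 1.6 kcal/mol; both barriers are in electronic energy in the gas phase. For the other single point, from B3LYP-D3(BJ)/def2-SVP to ωB97X-D/def2-SVP//B3LYP-D3(BJ)/def2-SVP the barrier, counted from the reactant at its lowest located minimum, moves by 0.7 kcal/mol: the two values count as about the same; both barriers are in electronic energy in the gas phase.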